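Before anything changes there is one open chain, `[H]/N=C(/C)[CH2:3][CH:7](C)/[N:2]=[N:9]\[H]`. It carries a methyl imine group at one end and a diazene group on a carbon that also bears a methyl group, with a methylene carbon between them. It ends as `[H]/N=C(C)\[CH:3]=[CH:7]\C`, `[H][H]` and `[N:9]#[N:2]`. As drawn, H9-H3 forms, while C3-H3, C7-N2 and N9-H9 break. In the calculation, the product end of the path is one complex in which the product molecules lie side by side.

The IAO charges on the named atoms, at B3LYP-D3(BJ)/def2-SVP, in e, each at the reactant end of the path, at the transition state and at the product end: H3 0.13, 0.06, -0.01; C3 -0.30, -0.23, -0.19; C7 -0.03, -0.08, -0.09; N2 -0.09, -0.08, 0.00; N9 -0.22, -0.08, 0.01; H9 0.19, 0.08, 0.01.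

H9 is the hydrogen on the outer nitrogen of the diazene group, and it ends in the hydrogen molecule; among the named atoms H9 has become more negative by 0.11 e on the way to the transition state, more than any other. N9 is the outer nitrogen that carries this hydrogen, with N2 as its one other neighbour, and the largest shift toward positive charge among the named atoms on the way to the transition state is N9's: 0.14 e.

Once more in the order reactant end of the path, transition state, product end, the bonds that change have these Wiberg orders (IAO basis, at B3LYP-D3(BJ)/def2-SVP): H9-H3 0.00, 0.36, 0.99; C3-H3 0.93, 0.50, 0.00; C7-N2 0.97, 0.44, 0.00; N9-H9 0.89, 0.45, 0.00; C7-C3 1.00, 1.32, 1.86; N2-N9 2.01, 2.48, 3.00.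

C7-N2 ties the diazene group to the carbon chain, and H9-H3 joins the diazene hydrogen to a hydrogen of the methylene carbon. The reacting atoms form a ring of six atoms at the transition state, and there of the bonds that form or break, C7-N2, which breaks, has come furthest at the transition state, 55% of its change in bond order, and H9-H3, which forms, least, 36%. The transition state has a single imaginary frequency of 1323i cm-1; of the stretching of the four forming and breaking bonds in that mode H9-H3 and N9-H9 make up the largest shares, 41% and 37%. The Wiberg orders of an atom's own changing bonds, summed at the reactant end of the path, then at the transition state, then at the product end: H9 (H9-H3 and N9-H9): 0.89, 0.81, 0.99, with a value at the transition state that is neither its lowest nor its highest by as much as 0.10; N9 (N9-H9 and N2-N9): 2.90, 2.93, 3.00, with a value at the transition state that is neither its lowest nor its highest by as much as 0.10. For the release of the hydrogen molecule and the nitrogen molecule from the chain, the computed path shows a barrier of 35.1 kcal/mol in electronic energy above the minimum at the reactant end of the path at ωB97M-V/def2-TZVP//B3LYP-D3(BJ)/def2-SVP in the gas phase.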